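`COC[C:5]#[CH:2].C[S:9][OH:3]`

Two bonds have to be made and one broken here: C2-H3 and C5-S9 form, and O3-H3 breaks, in `COC[C:5]#[CH:2].C[S:9][OH:3]>>COC[C:5](=[CH2:2])[S@@:9](C)=[O:3]`. On the left stands the alkyne `[CH:2]#[C:5]COC`. Its terminal carbon is C2, which carries one hydrogen of its own; its inner carbon is C5, which carries a short side chain ending in a methyl ether. The partner is `C[S:9][OH:3]`, where S9 holds a methyl group and O3, and O3 holds H3. So H3 has to leave O3 and end up on C2, and S9 has to end up on C5. In the drawn product C2 is a methylene end, C5 carries both the side chain and S9, and O3 is the oxygen doubly bonded to sulfur. The triple bond C2-C5 drops to a double bond.

As drawn, from left to right, this step is a syn addition of a sulfenic acid to an alkyne over five centres, giving the vinyl sulfoxide.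

Before any number comes the footing for all of them. What follows is electronic energy at B3LYP-D3(BJ)/def2-SVP in the gas phase, with each barrier counted from the complex of the two partners, wherever nothing else is named. For the bonds, the bond orders are of Wiberg's kind, in the IAO basis.

The atoms to watch on the climb are H3, with its ties to O3 and C2, and the pair S9 and C5. The point at 50% of the stretch of the path in which the bonds change has an electronic energy at B3LYP-D3(BJ)/def2-SVP in the gas phase of 14.5 kcal/mol above the complex of the two partners, with 1.50 Å for C2-H3 (bond order 0.30), 2.38 Å for C5-S9 (0.34), 1.11 Å for O3-H3 (0.57). Where does the transition state lie? The transition state lies at 52% of the stretch of the path in which the bonds change. How high is the climb to it? The step has a barrier that comes to 14.6 kcal/mol in electronic energy above the complex of the two partners at B3LYP-D3(BJ)/def2-SVP in the gas phase. Beside it stands a barrier that comes to 18.1 kcal/mol in electronic energy above the complex of the two partners at ωB97M-V/def2-TZVP//B3LYP-D3(BJ)/def2-SVP in the gas phase.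

How far have the three changing bonds moved by that transition state? At the transition state the three forming and breaking bonds stand, on average, at 41% of their change in bond order; under 40% counts as early and over 60% as late, so it is central; the per cent of the stretch measures something else, the place on the way. Now the hydrogen in the middle: of O3-H3 and C2-H3, which has come further at the transition state? O3-H3 and C2-H3 are about equally far along at the transition state. Do O3-H3 and C2-H3 change together, or one after the other? Along the path O3-H3 and C2-H3 change together. And at what point of the stretch does each of the three bonds pass the middle of its change? C2-H3 reaches half of its change at 55% of the stretch of the path in which the bonds change, C5-S9 reaches half of its change at 54% of that stretch, and O3-H3 reaches half of its change at 54% of that stretch. The path has a single stage.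

The same atoms are worth a second look: H3 with O3 and C2, then S9 with C5. The point at 77% of the stretch of the path in which the bonds change has an electronic energy at B3LYP-D3(BJ)/def2-SVP in the gas phase of 0.6 kcal/mol below the complex of the two partners, with 1.12 Å for C2-H3 (bond order 0.83), 2.19 Å for C5-S9 (0.66), 1.73 Å for O3-H3 (0.10). From the point at 77% of that stretch the energy has 18.1 kcal/mol yet to fall to the minimum at the product end of the path. For the whole step there is a reaction energy that comes to -18.7 kcal/mol in electronic energy between the minima at the two ends of the path at B3LYP-D3(BJ)/def2-SVP in the gas phase.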